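What could the forecaster see, and what not? It saw the drawn reactant `Fc1cc(F)cc([C@H:9]([CH2:3][CH:5]=[CH2:1])[CH:4]=[CH2:7])c1` and the drawn product `Fc1cc(F)cc(/[CH:9]=[CH:4]/[CH2:7][CH2:1][CH:5]=[CH2:3])c1`, the bonds that change, and the shape named for the saddle point, a boat. It saw no length, no bond order and no energy. From the drawings alone anyone can read the following. C9 carries the difluorinated aryl ring, the vinyl arm through C4 to C7, and the allyl arm through C3 and C5 to C1. C3-C9 breaks. C1-C7 forms. C9-C4 rises to a double bond and C5-C3 rises to a double bond. C4-C7 drops to a single bond and C1-C5 drops to a single bond. The six labelled carbons make up the ring of reacting atoms.

How did the reasoning go from there? The forecaster reasoned that a boat arrangement of the two three-carbon fragments would cost extra against the alternative shape, so that the barrier should stand high for an all-carbon shift of this kind. It thought that the aryl ring on C9 would stabilise a radical-like centre at the end of the breaking bond, and that this should loosen C3-C9 and take something off the barrier. The fluorines were expected to change little. On the same ground the forecaster expected the breaking bond to be stretched beyond the forming one at the saddle point. The forecaster argued that conjugation of the new double bond with the aryl ring would make the step exothermic and pull the saddle point toward the reactant side, while the loosened breaking bond would pull the other way. The saddle point was therefore expected to be central.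

What has to be known to test this? The geometry of the saddle point comes before anything else. How long is the bond that breaks? The optimised reactant has a C3-C9 distance of 1.56 Å at the reactant end of the path, and the saddle point has a C3-C9 distance of 2.28 Å at the transition state. On this breaking bond, the forecast of 2.30 Å for C3-C9 came out 0.02 Å too long, which counts as a hit. And the bond that is being made? The same structure shows a C1-C7 distance of 2.35 Å, against a C1-C7 distance of 1.55 Å at the product end of the path. The blind forecast of 2.12 Å for C1-C7 at the transition state came out 0.23 Å too short. Set side by side, C1-C7 at the transition state, 2.35 Å, is longer than C3-C9, 2.28 Å. The forecaster's guess that the breaking bond would be the longer of the two does not hold.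

Lengths alone do not say how far each bond has travelled, and a second measure is needed. For that measure, the bond orders are of Wiberg's kind, in the IAO basis and the charges are IAO charges, at B3LYP-D3(BJ)/def2-SVP. By it, C3-C9 stands at 63% of its change in bond order at the transition state, and C1-C7 stands at 32% of its change in bond order. The four bonds of the ring that only change their order are C5-C3, C9-C4, C1-C5 and C4-C7. Among them the calculation has C5-C3 with a bond order of 1.47 and C9-C4 with a bond order of 1.39. The other pair is C1-C5 with a bond order of 1.51 and C4-C7 with a bond order of 1.54. Where on the path does all this place the saddle point? For the pair that forms and breaks, the two forming and breaking bonds have made 48% of their change in bond order on average. As to the position, the blind forecast that the transition state would be central holds: the saddle point is central.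

Does a medium matter for the height? In the continuum tests, going from the gas phase to the SMD (solvation model based on density) continuum model of toluene at B3LYP-D3(BJ)/def2-SVP, in electronic energy, moves the barrier, counted from the reactant at its lowest located minimum, by 0.5 kcal/mol, which counts as about the same. Likewise, going from the gas phase to the SMD (solvation model based on density) continuum model of acetonitrile at B3LYP-D3(BJ)/def2-SVP, in electronic energy, moves the barrier, counted from the reactant at its lowest located minimum, by 0.5 kcal/mol, which counts as about the same.

How high is the step, then, and counted how? The convention has to be fixed before any height is quoted: what follows is free energy (low modes after Grimme, 1 atm) at ωB97M-V/def2-TZVP on geometries from B3LYP-D3(BJ)/def2-SVP in the gas phase wherever nothing else is named, with each barrier counted from the minimum at the reactant end of the path. Across the step, the calculation finds a reaction energy of -3.6 kcal/mol in free energy (low modes after Grimme, 1 atm) between the minima at the two ends of the path at ωB97M-V/def2-TZVP//B3LYP-D3(BJ)/def2-SVP in the gas phase. How much does the height depend on the functional? One answer on the same geometries is a barrier in free energy (low modes after Grimme, 1 atm) above the minimum at the reactant end of the path at B3LYP-D3(BJ)/def2-SVP in the gas phase that comes to 33.5 kcal/mol. Another is a barrier in free energy (low modes after Grimme, 1 atm) above the minimum at the reactant end of the path at M06-2X/def2-TZVP//B3LYP-D3(BJ)/def2-SVP in the gas phase that comes to 40.0 kcal/mol. The third answer is a barrier in free energy (low modes after Grimme, 1 atm) above the minimum at the reactant end of the path at ωB97M-V/def2-TZVP//B3LYP-D3(BJ)/def2-SVP in the gas phase that comes to 42.8 kcal/mol. The blind forecast of 38.0 kcal/mol for the barrier in free energy (low modes after Grimme, 1 atm) above the minimum at the reactant end of the path at ωB97M-V/def2-TZVP//B3LYP-D3(BJ)/def2-SVP in the gas phase came out 4.8 kcal/mol too low.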